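Let us begin with what we can read off the board. We draw the trifluoromethyl member as a reaction: `C[c:9]1[cH:5][cH:7]c(=O)o[cH:4]1.FC(F)(F)[C:3]#[CH:6]>>C[C:9]1=[CH:5][C@@H:7]2C(=O)O[C@H:4]1[CH:6]=[C:3]2C(F)(F)F`. The ring `C[c:9]1[cH:5][cH:7]c(=O)o[cH:4]1` carries a methyl group on C9. C9 is bonded to C4, and C4 is bonded to the ring oxygen. At the other end of the reacting stretch, C7 stands next to the carbonyl carbon. The partner is a terminal alkyne, with a hydrogen on C6 and the varied group on C3. In `[CH:6]#[C:3]C(F)(F)F` that group is trifluoromethyl, and in `[CH:6]#[C:3]C1CC1` it is cyclopropyl. C7-C3 and C4-C6 are the two bonds that form. The change therefore sits directly on C3, an atom that gains a bond, and the ring stays the same in both members.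

The forecaster reasoned that the trifluoromethyl group would lower the empty orbital of the alkyne and polarise the triple bond. The cyclopropyl group was thought to be a mild donor that would offer no strong polarisation. The forecaster expected the trifluoromethyl alkyne to have the lower barrier, and it guessed a definite size for the gap between the two members.

Energies are given in electronic energy at ωB97M-V/def2-TZVP//B3LYP-D3(BJ)/def2-SVP in the gas phase, unless something else is named, and a barrier is counted from the separated molecules. The blind forecast that the trifluoromethyl member would have the lower barrier holds: the barrier in electronic energy above the separated molecules at ωB97M-V/def2-TZVP//B3LYP-D3(BJ)/def2-SVP in the gas phase for the trifluoromethyl member, 19.7 kcal/mol, is lower than that for the cyclopropyl member, 22.5 kcal/mol. As for the size of the gap, the blind forecast of 3.0 kcal/mol for the gap by which the trifluoromethyl member would lie below the other, both barriers taken in electronic energy above the separated molecules at ωB97M-V/def2-TZVP//B3LYP-D3(BJ)/def2-SVP in the gas phase, came out 0.2 kcal/mol too large, which counts as a hit. Put side by side, the barrier in electronic energy above the separated molecules at ωB97M-V/def2-TZVP//B3LYP-D3(BJ)/def2-SVP in the gas phase of the cyclopropyl member lies 2.8 kcal/mol above that of the trifluoromethyl member.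

Now we go to the two transition states and take the bonds one at a time. Bond orders are Wiberg bond orders in the IAO basis, at B3LYP-D3(BJ)/def2-SVP. The varied group stands on C3, and the bond to ask about next is C7-C3. In the calculation, C7-C3 has made 29% of its change in bond order at the transition state of the trifluoromethyl member, and C7-C3 has made 24% of its change in bond order at the transition state of the cyclopropyl member.

Then we turn to the bond at the hydrogen-bearing end of the alkyne. The share of its change in bond order that C4-C6 has made at the transition state of the cyclopropyl member, 43%, is larger than that at the transition state of the trifluoromethyl member, 33%. For the cyclopropyl member on its own, C4-C6 is further along than C7-C3 at the transition state of the cyclopropyl member.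

What do we see if we take the two new bonds as a pair? The mean share of their change in bond order that the two forming bonds have made at the transition state of the trifluoromethyl member, 31%, and that at the transition state of the cyclopropyl member, 33%, are about the same. On the position along the path, the transition state is early in both members. How evenly do the two bonds change? The synchronicity at the transition state of the trifluoromethyl member, 0.93, is larger than that at the transition state of the cyclopropyl member, 0.72.

Where does the step end? The reaction energy in electronic energy between the separate, relaxed molecules of the two sides at ωB97M-V/def2-TZVP//B3LYP-D3(BJ)/def2-SVP in the gas phase for the cyclopropyl member, -41.1 kcal/mol, is higher than that for the trifluoromethyl member, -47.7 kcal/mol.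

We close with the barriers at the geometry's own level, where the barrier in electronic energy above the separated molecules at B3LYP-D3(BJ)/def2-SVP in the gas phase for the cyclopropyl member, 17.8 kcal/mol, is higher than that for the trifluoromethyl member, 15.5 kcal/mol.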